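The 3-chlorophenyl member is drawn as `C[Se@@:4](=[O:3])[CH2:5][CH2:1]c1cccc(Cl)c1>>C[Se:4][OH:3].Clc1cccc([CH:1]=[CH2:5])c1`, and the acetamido member as `CC(=O)N[CH2:1][CH2:5][Se@@:4](C)=[O:3]>>CC(=O)N[CH:1]=[CH2:5].C[Se:4][OH:3]`. The pair shown is made of two reactions of a single class: from left to right as drawn, a selenoxide syn elimination each time.

One group differs between the two structures: the substituent on C1, a chlorinated benzene ring in the 3-chlorophenyl member and an acetamido group, attached through its nitrogen, in the acetamido member. On the left-hand side of each reaction stands one molecule, a selenoxide: Se4 carries a methyl group, a double bond to O3 and a bond to C5, and C5 is joined to C1, which carries H1 and the varied group. On the right-hand side stand two molecules. In one, Se4 carries the methyl group and a single bond to O3, and O3 carries the former H1. The other is an alkene made of C1 and C5 with the varied group on C1. The H1-O3 bond forms, while the H1-C1 bond and the C5-Se4 bond break. C1-C5 rises to a double bond. In both members the varied group sits directly on C1, an atom whose bonds change, on the left-hand side and on the right-hand side alike. The chlorine of the 3-chlorophenyl member stands on the ring, at the meta position relative to C1.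

Either member's reaction energy is a difference between the separate, relaxed molecules of the two sides: right-hand side less left-hand side; gas phase and electronic energy are common to the four reaction energies; reaction energies are ranked with their signs, the more negative being the lower, and not ranked at 1.0 kcal/mol or less apart; structures are not part of the comparison: reactants and products are those optimised at B3LYP-D3(BJ)/def2-SVP for both levels. At B3LYP-D3(BJ)/def2-SVP the 3-chlorophenyl member shows a reaction energy of 1.8 kcal/mol, the acetamido member one of 0.1 kcal/mol: a difference of 1.7 kcal/mol, and the acetamido member lies lower. The reaction energies at B3LYP-D3(BJ)/def2-TZVP are 1.7 kcal/mol (the 3-chlorophenyl member) and -0.1 kcal/mol (the acetamido member), so that the acetamido member lies 1.8 kcal/mol lower. The acetamido member's reaction energy less the 3-chlorophenyl member's equals the energy of an exchange on paper, in which the acetamido member's reaction runs forwards and the 3-chlorophenyl member's backwards. The 3-chlorophenyl member's reaction energy shifts by -0.1 kcal/mol between B3LYP-D3(BJ)/def2-SVP and B3LYP-D3(BJ)/def2-TZVP; the acetamido member's shifts by -0.2 kcal/mol; the difference reads -1.7 kcal/mol at B3LYP-D3(BJ)/def2-SVP and -1.8 kcal/mol at B3LYP-D3(BJ)/def2-TZVP and so changes by 0.1 kcal/mol. For this class the count runs over 62 pairs, which draw on 64 reactions: signs aside, the median is 0.4 kcal/mol for a reaction energy's shift and 0.3 kcal/mol for a difference's change, and 0.8 kcal/mol bounds the change in eight pairs out of ten; ranking is possible at B3LYP-D3(BJ)/def2-SVP for 46 pairs: at B3LYP-D3(BJ)/def2-TZVP the ranking comes out the same in 43, opposite in none, too close to call in 3; that count includes this pair. Given a further pair from this class, estimate the difference at B3LYP-D3(BJ)/def2-TZVP by the one at B3LYP-D3(BJ)/def2-SVP; eight times out of ten the two lie within 0.8 kcal/mol; in 43 of the 46 ranked pairs the lower member stays the same; one reaction energy alone shifts by 0.4 kcal/mol in the median, more than the 0.3 kcal/mol of a difference but short of double; the counts compare one setting with the other and give no verdict on either level. In this pair the difference changes by 0.1 kcal/mol, within the rule's 0.8 kcal/mol; at B3LYP-D3(BJ)/def2-SVP as at B3LYP-D3(BJ)/def2-TZVP, the lower reaction energy belongs to the acetamido member.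

How often such an estimate holds was counted on some computed cases of the class; for further cases it may hold less often.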